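`CO[C:7]1=[C:2]([N+](=O)[O-])[CH2:6][N:5]=[N:8][CH2:1]1`

A methoxy group on C7 and a nitro group on C2 stand at the two inner carbons of the ring in `CO[C:7]1=[C:2]([N+](=O)[O-])[CH2:6][N:5]=[N:8][CH2:1]1>>CO[C:7]([C:2]([N+](=O)[O-])=[CH2:6])=[CH2:1].[N:5]#[N:8]`. The step drawn here, read from left to right, is a retro-Diels-Alder loss of dinitrogen from a 3,6-dihydropyridazine to a diene. The reactant is a six-membered ring of four carbons and two nitrogens, its atoms joined in the sequence C7, C2, C6, N5, N8, C1. C7 and C2 share the carbon-carbon double bond of the ring, and N5 and N8 share its nitrogen-nitrogen double bond. C6 and C1 are methylene carbons, each bearing two hydrogens and each bonded to one of the nitrogens. C6-N5 breaks and C1-N8 breaks, which opens the ring at two places and frees N5 and N8 as one molecule of dinitrogen, in which N8-N5 is a triple bond. On the carbon side, C6-C2 rises to a double bond, C7-C1 rises to a double bond, and C2-C7 drops to a single bond. The four carbons then form an open chain running C1, C7, C2, C6. The geometries are those optimised in the gas phase, and a solvent model enters by single-point energies on them; as its zero a barrier has the reactant at its lowest located minimum; one level serves throughout, B3LYP-D3(BJ)/def2-SVP, and the energies are electronic. This step's barrier stands at 12.3 kcal/mol in a conductor-like polarizable continuum model of acetonitrile and at 13.2 kcal/mol in the SMD (solvation model based on density) continuum model of acetonitrile, a shift of +0.9 kcal/mol with the change of model. With 345 steps of this class counted, the median shift of the barrier is +0.7 kcal/mol; eight of ten lie between +0.5 kcal/mol and +0.9 kcal/mol; this step is one of the counted; it lies at the upper edge of that span. Should a further step of the class come up, the estimate of the barrier in the SMD model of acetonitrile is the value in the conductor-like model of acetonitrile plus 0.7 kcal/mol; the margin on that is 0.2 kcal/mol, the span's greatest distance from the median; the margin is on the shift alone, not on how true either model is. For the step at hand, 12.3 kcal/mol plus 0.7 kcal/mol gives 13.0 kcal/mol; the barrier computed in the SMD model of acetonitrile is 13.2 kcal/mol, so that 0.2 kcal/mol lies between the two, inside the margin; with nothing added the gap would be 0.9 kcal/mol.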